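Which bonds have to be made and which broken, and between which labelled atoms, in `FC(F)[C:8]#[N+:6][S-:4].C[C:7](c1c(F)c(F)c(F)c(F)c1F)=[O:5]>>C[C@:7]1(c2c(F)c(F)c(F)c(F)c2F)[C:8](C(F)F)=[N:6][S:4][O:5]1`?

As drawn, from left to right, this step is a 1,3-dipolar cycloaddition of a nitrile sulfide to a carbonyl group. This way round is one of two ways in which these two partners could add; calculation alone does not settle which way such partners take in an experiment.

What are the two molecules on the left? The nitrile sulfide `FC(F)[C:8]#[N+:6][S-:4]` has the atoms C8, N6 and S4 in a row. C8 is triple-bonded to N6 and carries a difluoromethyl group, N6 bears a formal positive charge, and S4, at the end of the row, bears a formal negative charge. The other molecule, `C[C:7](c1c(F)c(F)c(F)c(F)c1F)=[O:5]`, is a ketone. Its carbonyl carbon C7 is double-bonded to O5 and carries a methyl group and a pentafluorophenyl group.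

Which bonds are new on the right? Two bonds form: C8-C7 joins the nitrile carbon to the carbonyl carbon, and S4-O5 joins the sulfur end of the nitrile sulfide to the carbonyl oxygen.

Which bonds are gone? No link between two atoms is lost on the right. C7-O5 drops to a single bond. C8-N6, triple on the left, is double on the right.

What stands on the right, then? The product `C[C@:7]1(c2c(F)c(F)c(F)c(F)c2F)[C:8](C(F)F)=[N:6][S:4][O:5]1` is one molecule with a ring of five atoms, and it bears no formal charge. C7 has four different neighbours: the methyl group, the pentafluorophenyl group, C8 and O5. The drawing gives one configuration at that centre.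

All energies are electronic energies in the gas phase; reaction energies are differences between the separate, relaxed molecules of the two sides; one set of geometries, optimised at B3LYP-D3(BJ)/def2-SVP, serves both levels. From B3LYP-D3(BJ)/def2-SVP to ωB97M-V/def2-TZVP this step's reaction energy goes from -20.4 kcal/mol to -31.2 kcal/mol: the reaction energy shifts by -10.8 kcal/mol. Within the class, over 67 counted steps, shifts run from -10.0 kcal/mol to -6.8 kcal/mol in eight cases of ten, with a median of -8.3 kcal/mol; this step, not one of those counted, lies under that span. For a further step in this class, take 8.3 kcal/mol off its reaction energy at B3LYP-D3(BJ)/def2-SVP to estimate the one at ωB97M-V/def2-TZVP; 1.7 kcal/mol is the margin, that span's farthest reach from its median; the margin is on the shift between the two levels alone, not on how accurate either level is. This step by the rule: -20.4 kcal/mol less 8.3 kcal/mol comes to -28.7 kcal/mol, against -31.2 kcal/mol at ωB97M-V/def2-TZVP, a gap of 2.5 kcal/mol, outside the margin; the rule aside, 10.8 kcal/mol separates the value at B3LYP-D3(BJ)/def2-SVP from the value at ωB97M-V/def2-TZVP.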